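`CC[CH:5]=[N+:6]=[N-:2].COC[C:9]#[CH:7]`

The bonds to make are C5-C9 and N2-C7, as this reaction is drawn: `CC[CH:5]=[N+:6]=[N-:2].COC[C:9]#[CH:7]>>CC[C@H:5]1[N:6]=[N:2][CH:7]=[C:9]1COC`. The two new bonds join the ends of one partner to the ends of the other. C5-N6 drops to a single bond, and C9-C7 goes from the triple bond of the alkyne to the double bond of the ring. No bond is drawn as breaking outright.

Read the left side atom by atom. In the diazo compound `CC[CH:5]=[N+:6]=[N-:2]`, C5 carries an ethyl group and one hydrogen and is bonded to N6, and N6 is bonded to the end nitrogen N2. N6 bears the formal plus charge and N2 the formal minus charge. In the alkyne `[CH:7]#[C:9]COC`, C7 is the end carbon with its hydrogen, and C9 carries the methoxymethyl group. So C5 is to be joined to the substituted alkyne carbon, and N2 to the end carbon. On the right, `CC[C@H:5]1[N:6]=[N:2][CH:7]=[C:9]1COC` has a ring of five atoms, running C5, N6, N2, C7, C9 and back to C5. N6 and N2 are joined by a double bond, C7 and C9 as well, and the formal charges are gone. The ethyl group stays on C5 and the methoxymethyl group on C9.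

As drawn, from left to right, this step is a 1,3-dipolar cycloaddition of a diazo compound to an alkyne.

The drawing settles what joins to what. For anyone planning to make this ring, the height of the climb and the place of its top stay open, and those are matters for the calculation. The setting, unless another is named: electronic energy, B3LYP-D3(BJ)/def2-SVP, the gas phase, with a barrier measured from the complex of the two partners. Bond orders are Wiberg bond orders in the IAO basis and charges are IAO charges.

The pairs to watch are C5 with C9 and N2 with C7. 2% into the stretch of the path in which the bonds change, the electronic energy at B3LYP-D3(BJ)/def2-SVP in the gas phase stands at 7.7 kcal/mol above the complex of the two partners; C5-C9 is 2.64 Å long (bond order 0.06), N2-C7 is 2.61 Å long (0.06).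

Where does the transition state lie? The transition state comes at 33% of the stretch of the path in which the bonds change. How high is the climb to it? The calculation gives a barrier that comes to 14.3 kcal/mol in electronic energy above the complex of the two partners at B3LYP-D3(BJ)/def2-SVP in the gas phase. Beside it stands a barrier that comes to 16.6 kcal/mol in electronic energy above the complex of the two partners at ωB97M-V/def2-TZVP//B3LYP-D3(BJ)/def2-SVP in the gas phase. How far have the forming bonds come at that point? At the transition state the two forming bonds stand, on average, at 26% of their change in bond order; under 40% counts as early and over 60% as late, so it is early; the per cent of the stretch measures something else, the place on the way. The path has a single stage.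

Now look again at C5 with C9 and N2 with C7, on the other side of the top. 99% into the stretch of the path in which the bonds change, the electronic energy at B3LYP-D3(BJ)/def2-SVP in the gas phase stands at 41.6 kcal/mol below the complex of the two partners; C5-C9 is 1.57 Å long (bond order 0.97), N2-C7 is 1.53 Å long (1.03). At 99% of that stretch the path is not yet at its end: the energy there lies 11.5 kcal/mol above the minimum at the product end of the path. The step as a whole has a -53.1 kcal/mol reaction energy in electronic energy between the minima at the two ends of the path at B3LYP-D3(BJ)/def2-SVP in the gas phase.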